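Look at the drawing with me, and start with the groups: `Fc1cccc(/[CH:4]=[CH:9]/[CH2:6][SiH3:2])c1>>Fc1cccc([C@H:4]([CH:9]=[CH2:6])[SiH3:2])c1`. On the left, the silyl group, with Si2 carrying three hydrogens, sits on C6, a methylene carbon. Next to C6 stands C9, and C9 is joined by a double bond to C4. C4 carries a hydrogen and the benzene ring, and that ring has a fluorine meta to the chain. The chain itself runs C4, C9, C6, and the ring hangs on its C4 end.

Now the right side. Si2 sits on C4, which keeps its ring and its hydrogen, and C4 has become a stereocentre. C9 now holds a double bond to C6, a methylene end. Count the atoms on each side and you will find the same ones, rearranged.

The step drawn here, read from left to right, is a 1,3-silyl shift of an allylsilane.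

Read the two sides against each other and you see the bonds that change. Si2-C4 forms and Si2-C6 breaks. C6-C9 rises to a double bond and C9-C4 drops to a single bond. You can see silicon going from one end of the chain of three carbons to the other, with C9 in the middle.

Two conventions will carry us along the path. What follows is electronic energy at B3LYP-D3(BJ)/def2-SVP in the gas phase wherever nothing else is named, with each barrier counted from the minimum at the reactant end of the path. Bond orders are Wiberg bond orders in the IAO basis and charges are IAO charges.

Now keep your eye on Si2 and its two carbons, C4 and C6: at 1% of the stretch of the path in which the bonds change the electronic energy at B3LYP-D3(BJ)/def2-SVP in the gas phase is 18.9 kcal/mol above the minimum at the reactant end of the path, with Si2-C4 at 2.78 Å (bond order 0.04), Si2-C6 at 1.94 Å (0.83).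

Where, then, does the transition state lie? The transition state lies at 53% of the stretch of the path in which the bonds change. How high is it? In the calculation, the climb to it is a 47.9 kcal/mol barrier in electronic energy above the minimum at the reactant end of the path at B3LYP-D3(BJ)/def2-SVP in the gas phase. Beside it stands a 47.0 kcal/mol barrier in electronic energy above the minimum at the reactant end of the path at ωB97M-V/def2-TZVP//B3LYP-D3(BJ)/def2-SVP in the gas phase.

How far have the bond changes come at that saddle point? Judged by how far the bond changes have come at the transition state, 52% on average (under 40% early, over 60% late), the transition state is central; the per cent of the stretch says where it lies on the way, which is another measure. Which of the two bonds to Si2 has come further there? At the transition state, Si2-C6 is further along than Si2-C4.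

Do Si2-C4 and Si2-C6 change together, or one after the other? Along the path Si2-C4 lags behind Si2-C6. For each bond on its own, Si2-C6 is half changed at 35% of the stretch of the path in which the bonds change, and Si2-C4 is half changed at 67% of that stretch. The path has a single stage.

Keep C9 in mind as well: it sits between C4 and C6 on both sides of the drawing. Look again at Si2, C4 and C6: at 97% of the stretch of the path in which the bonds change the electronic energy at B3LYP-D3(BJ)/def2-SVP in the gas phase is 23.2 kcal/mol above the minimum at the reactant end of the path, with Si2-C4 at 1.98 Å (bond order 0.77), Si2-C6 at 2.80 Å (0.05).

The point at 97% of that stretch is not the path's end: its energy stands 16.8 kcal/mol above the minimum at the product end of the path. The calculation gives a reaction energy in electronic energy between the minima at the two ends of the path at B3LYP-D3(BJ)/def2-SVP in the gas phase that comes to 6.4 kcal/mol.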